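`[RhH:1]<-1(<-[C-]#[O+])(<-[CH:2](=[CH2:4]1)CN[C@H](C)Cn1c2ccccc2nc1S)(<-[P](C)(C)C)<-[C-]#[O+]`

The organic partner is a terminal alkene, C2-C4, held side-on to Rh1, and the same metal carries the hydride H1. C2 also carries a methylene, then a secondary amine, then a stereocentre bearing a methyl, then a methylene running to a ring nitrogen of a benzimidazole with a sulfanyl group on the carbon between its nitrogens. Here is the step:

`[RhH:1]<-1(<-[C-]#[O+])(<-[CH:2](=[CH2:4]1)CN[C@H](C)Cn1c2ccccc2nc1S)(<-[P](C)(C)C)<-[C-]#[O+]>>[Rh:1](<-[C-]#[O+])(<-[P](C)(C)C)([C@@H:2](CN[C@@H](Cn1c2ccccc2nc1S)C)[CH3:4])<-[C-]#[O+]`

What happens here is a hydride shift from rhodium to the end carbon of a bound alkene. The ligands of Rh1 at the start include trimethylphosphine and two carbon monoxide ligands. In the drawing C4-H1 forms while Rh1-H1 and Rh1-C4 break. A neural network potential named OrbMol v2 supplied coordinates and energies. One arrangement of the ligands was computed.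

Given the drawing, the kind of step and a note on the starting form, and no number, the forecaster took the start for a saturated rhodium hydride and reasoned that the alkene had to turn and the ligand framework had to distort before H1 could reach C4. It counted that turning, along with the lost back-donation from the metal, as much of the cost. It judged that the carbon monoxide ligands kept the metal electron-poor, with the phosphine only partly offsetting them, which left the alkene weakly held and the hydride ready to migrate. It still allowed for a somewhat higher barrier, since the substituted C2 had to end up on the metal as a secondary alkyl, crowding rhodium with its aminomethyl arm. For the product it pictured an unsaturated, probably square planar alkyl, perhaps helped by a weak contact from the new methyl or the side arm. It weighed the new carbon-hydrogen and metal-carbon bonds against the lost alkene pi bond, the lost metal-hydrogen bond, an open site and a branched alkyl, and settled on mild exothermicity. It took the saddle point for a tight, slightly early hydride transfer, with Rh1-H1 stretched only a little and H1 still far from C4.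

Now the calculation. OrbMol v2 approximates ωB97M-V/def2-TZVPD; a small network trained at this level on like steps corrected the electronic energies. The electronic energies include no zero-point energy, while a hydrogen moves in this step. Gas-phase electronic energy is meant, measured from the starting form. The path passes through a saddle point 13.5 kcal/mol above the start. The barrier is that of one starting conformer. On the barrier the forecaster said 12.0 kcal/mol, which is 1.5 kcal/mol too low. The second minimum sits 5.2 kcal/mol below the first. From there the path faces an activation barrier of 18.7 kcal/mol for the way back. For the end minus the start the guess was -5.0 kcal/mol, 0.2 kcal/mol too high.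

On to the geometry. The alkene starts turned across the bond from Rh1 to H1 and must line up on the way. In the first minimum Rh1-H1 is 1.56 Å, at the saddle point 1.62 Å. The guess of 1.66 Å for Rh1-H1 at the transition state was 0.04 Å too long. C4-H1 is 1.62 Å at the saddle and 1.09 Å in the second minimum. For C4-H1 at the transition state the guess came to 1.70 Å, 0.08 Å too long. Rh1-C4 measures 2.26 Å in the transition structure, and at the saddle point Rh1-C2 is 2.16 Å. C2-C4 moves from 1.39 Å through 1.42 Å in the transition structure to 1.53 Å. The angle C2-Rh1-H1 measures 78° at the transition state, and the angle Rh1-H1-C4 is 88° in the transition state.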